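Start with what you can read off the drawing: `O=S(=O)(c1ccccc1)[N:9]=[N+:4]=[N-:8].C[C:5]#[C:6]Br>>C[c:5]1[n:8][n:4][n:9](S(=O)(=O)c2ccccc2)[c:6]1Br`. On the azide, N9 carries the sulfonyl group, which in turn bears a phenyl ring. N8 is the terminal nitrogen, and N4 stands between the two. On the alkyne, C5 carries a methyl group and C6 carries a bromine. Which bonds must form? Look at the product and you find two new ones, N9-C6 and N8-C5. The product holds a five-membered ring of three nitrogens and two carbons. The sulfonyl group and the bromine end up on adjacent ring atoms.

As drawn, from left to right, this step is a 1,3-dipolar cycloaddition of an azide to an alkyne.

What would you expect for the barrier from these structures alone? The forecaster assumed a plain alkyl azide and a small alkyne as its starting point. The forecaster reasoned that the sulfonyl group would lower that barrier by pulling electron density out of the azide. The forecaster expected the meeting of sulfonyl group and bromine to push the barrier back up. It reasoned that an internal alkyne should add a further cost.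

And the energy of the whole change? The forecaster expected a strongly exothermic step, with a triple bond and the azide giving way to a ring with two new sigma bonds. It reasoned that the sulfonyl group on a ring nitrogen would take a slight amount of stabilization from the ring. It judged that the bromine would be about neutral.

Now you can turn to the calculation. Barriers are counted from the separated molecules; unless something else is named they are given in electronic energy, in the gas phase, at ωB97M-V/def2-TZVP//B3LYP-D3(BJ)/def2-SVP. The calculation finds a barrier of 22.3 kcal/mol in electronic energy above the separated molecules at ωB97M-V/def2-TZVP//B3LYP-D3(BJ)/def2-SVP in the gas phase. On the height of this climb, the blind forecast of 19.0 kcal/mol for the barrier in electronic energy above the separated molecules at ωB97M-V/def2-TZVP//B3LYP-D3(BJ)/def2-SVP in the gas phase was 3.3 kcal/mol too low.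

What happens to that number as you change the kind of energy? Take the zero-point term. Going from electronic energy to electronic energy with zero-point energy at B3LYP-D3(BJ)/def2-SVP in the gas phase moves the barrier, counted from the separated molecules, by 0.6 kcal/mol, which counts as about the same. And enthalpy? Next comes a barrier of 22.6 kcal/mol in enthalpy above the separated molecules at ωB97M-V/def2-TZVP//B3LYP-D3(BJ)/def2-SVP in the gas phase.

What about free energy? Going from electronic energy to free energy (harmonic, 1 atm) at B3LYP-D3(BJ)/def2-SVP in the gas phase raises the barrier, counted from the separated molecules, by 12.3 kcal/mol. The saddle point then stands at a barrier of 34.6 kcal/mol in free energy (harmonic, 1 atm) above the separated molecules at ωB97M-V/def2-TZVP//B3LYP-D3(BJ)/def2-SVP in the gas phase. Give the low modes their own treatment and you read a barrier of 35.6 kcal/mol in free energy (low modes after Grimme, 1 atm) above the separated molecules at ωB97M-V/def2-TZVP//B3LYP-D3(BJ)/def2-SVP in the gas phase.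

One more choice remains, the standard state. The standard state of a free energy is the reference concentration at which every dissolved species is taken to stand. Switch to that molar reference and you have a barrier of 32.7 kcal/mol in free energy (harmonic, 1 M) above the separated molecules at ωB97M-V/def2-TZVP//B3LYP-D3(BJ)/def2-SVP in the gas phase. With the low-mode treatment, the same switch brings a barrier of 33.7 kcal/mol in free energy (low modes after Grimme, 1 M) above the separated molecules at ωB97M-V/def2-TZVP//B3LYP-D3(BJ)/def2-SVP in the gas phase.

Where does the step lead? The path ends with a reaction energy of -58.4 kcal/mol in electronic energy between the minima at the two ends of the path at ωB97M-V/def2-TZVP//B3LYP-D3(BJ)/def2-SVP in the gas phase. The path also shows a reaction energy of -57.4 kcal/mol in electronic energy between the minima at the two ends of the path at B3LYP-D3(BJ)/def2-SVP in the gas phase. The separated species give a reaction energy of -64.4 kcal/mol in electronic energy between the separate, relaxed molecules of the two sides at ωB97M-V/def2-TZVP//B3LYP-D3(BJ)/def2-SVP in the gas phase. The blind forecast of -57.0 kcal/mol for the reaction energy in electronic energy between the separate, relaxed molecules of the two sides at ωB97M-V/def2-TZVP//B3LYP-D3(BJ)/def2-SVP in the gas phase was 7.4 kcal/mol too high.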